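Straight off the drawing of `O=[CH:6]/[CH:9]=N\[C:4](O)=[O:3]>>O=[CH:6][O:3][C:4]1(O)N=[CH:9]1`: C6 is an aldehyde carbon bonded to C9, C9 is an imine carbon double-bonded to the nitrogen, and that nitrogen carries C4, a carboxyl carbon with O3 as its doubly bound oxygen and a hydroxyl group beside it. In this step a carbon-carbon bond forms, a carbon-oxygen bond forms, a carbon-carbon bond breaks and a carbon-oxygen double bond becomes a single bond; the steps of its class, steps that start from one molecule, taken from two public data sets and computed anew, all share this pattern of bonds between the same elements. The sorting looks at the changing bonds and at which of them share an atom, at nothing beyond in the molecule; the members hold up to 10 non-hydrogen atoms. The reactant is an open chain running C6, C9, nitrogen, C4, with one hydrogen each on C6 and C9, and the aldehyde oxygen stays the only other atom on C6. Now the labelled changes. C6-C9 breaks, which cuts the aldehyde carbon from the imine carbon. C6-O3 forms, and C4-O3 drops to a single bond. C4-C9 forms, and this closes a new three-membered ring of C4, C9 and the nitrogen. At the saddle point the reacting atoms C4, O3, C6 and C9 make a ring of four atoms. New in the product are that ring and the formyl group on O3: C4 now bears the hydroxyl group and O3 on top of its two ring bonds, and C9 bears its hydrogen, C4 and the double bond to the ring nitrogen. One level throughout, B3LYP-D3(BJ)/def2-SVP, gas phase, geometries and harmonic frequencies included; in this class one molecule passes through the saddle point; each barrier is taken from the minimum at the reactant end of the path. No vibration is ever at rest; what all of them keep at absolute zero is the zero-point energy, and its change enters the barrier. A correction of -1.9 kcal/mol leads from this step's barrier of 77.6 kcal/mol in electronic energy to 75.7 kcal/mol with zero-point energy. The class is counted over 118 steps: their median correction is -2.3 kcal/mol, and four in five of them fall between -3.8 kcal/mol and -1.5 kcal/mol; the step told here lies inside that range. To estimate a further step of this class, take 2.3 kcal/mol off its electronic barrier and expect to be within 1.5 kcal/mol, as for at least four in five counted steps. Tried on this step: 77.6 kcal/mol with 2.3 kcal/mol taken off comes to 75.3 kcal/mol; the calculation gives 75.7 kcal/mol: 0.4 kcal/mol off, inside the margin.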